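`CC(=O)/[CH:7]=[N+:2](/C)[O-:4].CC(=O)O[CH:5]=[CH2:8]`

What happens to these two molecules in this step, and how high is its barrier?

At the saddle point the reacting atoms C7, N2, O4, C8 and C5 form a ring of five atoms, and the reaction as drawn is `CC(=O)/[CH:7]=[N+:2](/C)[O-:4].CC(=O)O[CH:5]=[CH2:8]>>CC(=O)O[C@@H:5]1[C@H:7](C(C)=O)[N:2](C)[O:4][CH2:8]1`.

The step drawn here, read from left to right, is a 1,3-dipolar cycloaddition of a nitrone to an alkene.

The nitrone is `CC(=O)/[CH:7]=[N+:2](/C)[O-:4]`. Its C7 carries one hydrogen and an acetyl group and is double-bonded to N2. N2 carries the methyl group and a formal positive charge, and O4, bonded to N2, carries a formal negative charge. The alkene is `CC(=O)O[CH:5]=[CH2:8]`. Its C5 carries one hydrogen and the acetoxy group, and its C8 is a methylene end. Two new bonds form, C7-C5 and O4-C8. C7-N2 drops to a single bond, and C5-C8 drops to a single bond. The product, `CC(=O)O[C@@H:5]1[C@H:7](C(C)=O)[N:2](C)[O:4][CH2:8]1`, is a neutral five-membered ring in which C5 now bears the acetoxy group, C7 the acetyl group and N2 the methyl group, while O4 is bonded to C8. The saddle point told here is exo, with acetoxy as the reference group, and s-trans at the carbonyl group on C7.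

B3LYP-D3(BJ)/def2-SVP, gas phase, for energies, geometries and harmonic frequencies alike; in this class two molecules meet at the saddle point, and both barriers count from the separated molecules.

The zero-point energy is the vibrational energy left at absolute zero; the saddle point's share less the starting point's is added to the electronic barrier.

A correction of +1.3 kcal/mol leads from this step's barrier of 8.4 kcal/mol in electronic energy to 9.7 kcal/mol with zero-point energy.

The class is counted over 319 steps: their median correction is +1.6 kcal/mol, and four in five of them fall between +1.2 kcal/mol and +1.9 kcal/mol; the step told here lies inside that range.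

With 1.6 kcal/mol added, the electronic barrier met the barrier with zero-point energy within 0.4 kcal/mol in at least four of five counted steps; the same serves for a further step of the class.

On this step the rule predicts 10.0 kcal/mol, the calculation finds 9.7 kcal/mol, 0.3 kcal/mol away, inside the margin.

How often such an estimate holds was counted on some computed cases of the class; for further cases it may hold less often.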